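Six atoms form the ring where the bonds change in `CO/[CH:2]=[CH:6]/[CH:4]=[CH2:9].O=[N+]([O-])[C:1]1=[CH:7]CCC1>>CO[C@H:2]1[CH:6]=[CH:4][CH2:9][C@:1]2([N+](=O)[O-])CCC[C@H:7]12`: C9, C4, C6 and C2 from the open chain, C1 and C7 from the other molecule. That other molecule has a five-membered ring of carbons. The nitro group stands on C1, and the methoxy group stands on C2. Two bonds form: C9-C1 and C2-C7. C9-C4 drops to a single bond. C6-C2 drops to a single bond. C1-C7 drops to a single bond. C4-C6 rises to a double bond.

As drawn, from left to right, this step is a Diels-Alder reaction. The group on the reacting carbon of the ring sits under the diene's two inner atoms, and the ring that holds the reacting double bond points away from them.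

I write down what stays open. How high is the saddle point above the two molecules? How far does that height move when I change the kind of energy? How far does it move when I change the level, or bring in a solvent model? Where does the step end?

I fix my terms before any number: unless something else is named, an energy here is an electronic energy at ωB97M-V/def2-TZVP on geometries from B3LYP-D3(BJ)/def2-SVP in the gas phase and a barrier is counted from the separated molecules. For this saddle point, the calculation gives a barrier that comes to 16.6 kcal/mol in electronic energy above the separated molecules at ωB97M-V/def2-TZVP//B3LYP-D3(BJ)/def2-SVP in the gas phase.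

I start from that bare number and walk through the kinds of energy. Zero-point energy is the vibrational energy that a molecule keeps even in its ground state. Counting it in, I reach a barrier that comes to 18.5 kcal/mol in electronic energy with zero-point energy above the separated molecules at ωB97M-V/def2-TZVP//B3LYP-D3(BJ)/def2-SVP in the gas phase. Enthalpy is the next stop, with a barrier that comes to 17.5 kcal/mol in enthalpy above the separated molecules at ωB97M-V/def2-TZVP//B3LYP-D3(BJ)/def2-SVP in the gas phase. Free energy comes after that, and I note a barrier that comes to 33.0 kcal/mol in free energy (harmonic, 1 atm) above the separated molecules at ωB97M-V/def2-TZVP//B3LYP-D3(BJ)/def2-SVP in the gas phase. Then I treat the low modes differently and write down a barrier that comes to 33.3 kcal/mol in free energy (low modes after Grimme, 1 atm) above the separated molecules at ωB97M-V/def2-TZVP//B3LYP-D3(BJ)/def2-SVP in the gas phase.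

The standard state is what I change now. The harmonic treatment gives a barrier that comes to 31.1 kcal/mol in free energy (harmonic, 1 M) above the separated molecules at ωB97M-V/def2-TZVP//B3LYP-D3(BJ)/def2-SVP in the gas phase. The Grimme treatment gives a barrier that comes to 31.4 kcal/mol in free energy (low modes after Grimme, 1 M) above the separated molecules at ωB97M-V/def2-TZVP//B3LYP-D3(BJ)/def2-SVP in the gas phase.

Now I keep the geometries and swap the level. The barrier in electronic energy above the separated molecules in the gas phase, always with the saddle point and the minima on both sides as optimised at B3LYP-D3(BJ)/def2-SVP, comes to 9.7 kcal/mol at B3LYP-D3(BJ)/def2-SVP, 10.1 kcal/mol at B3LYP-D3(BJ)/6-31G(d), 12.8 kcal/mol at M06-2X/6-311+G(d,p), 13.4 kcal/mol at ωB97X-D/def2-SVP and 16.6 kcal/mol at ωB97M-V/def2-TZVP. Each shift against the level of the geometries comes next. First, from B3LYP-D3(BJ)/def2-SVP to B3LYP-D3(BJ)/6-31G(d)//B3LYP-D3(BJ)/def2-SVP the barrier, counted from the separated molecules, moves by 0.4 kcal/mol: the two values count as about the same; both barriers are in electronic energy in the gas phase. Next, from B3LYP-D3(BJ)/def2-SVP to M06-2X/6-311+G(d,p)//B3LYP-D3(BJ)/def2-SVP the barrier, counted from the separated molecules, rises by 3.1 kcal/mol; both barriers are in electronic energy in the gas phase. Last, from B3LYP-D3(BJ)/def2-SVP to ωB97X-D/def2-SVP//B3LYP-D3(BJ)/def2-SVP the barrier, counted from the separated molecules, rises by 3.7 kcal/mol; both barriers are in electronic energy in the gas phase.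

Solvent models come at the end, and I go through them in turn. At B3LYP-D3(BJ)/def2-SVP, in electronic energy, a conductor-like polarizable continuum model of acetonitrile in place of the gas phase moves the barrier, counted from the separated molecules, by 0.4 kcal/mol: the two values count as about the same. Changing the model, at B3LYP-D3(BJ)/def2-SVP, in electronic energy, the SMD (solvation model based on density) continuum model of acetonitrile in place of the gas phase moves the barrier, counted from the separated molecules, by 0.7 kcal/mol: the two values count as about the same. Changing the solvent, at B3LYP-D3(BJ)/def2-SVP, in electronic energy, a conductor-like polarizable continuum model of toluene in place of the gas phase moves the barrier, counted from the separated molecules, by 0.2 kcal/mol: the two values count as about the same. With the other model, at B3LYP-D3(BJ)/def2-SVP, in electronic energy, the SMD (solvation model based on density) continuum model of toluene in place of the gas phase raises the barrier, counted from the separated molecules, by 1.3 kcal/mol.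

Now the end of the step. The geometry's own level has a -32.2 kcal/mol reaction energy in electronic energy between the minima at the two ends of the path at B3LYP-D3(BJ)/def2-SVP in the gas phase. The step closes with a -37.3 kcal/mol reaction energy in electronic energy between the minima at the two ends of the path at ωB97M-V/def2-TZVP//B3LYP-D3(BJ)/def2-SVP in the gas phase.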